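On the diene `Cl[C:4]([CH:2]=[CH2:9])=[CH2:1]` the one substituent is a chlorine atom, and it sits on C4, an inner carbon of the four-carbon chain. C4 is joined to the methylene end C1 by a double bond and to C2 by a single bond. C2 bears one hydrogen and is joined to the other methylene end, C9, by a double bond. C1 and C9 carry hydrogens alone. In the partner `CC/[CH:5]=[CH:6]/C=O`, an unsaturated aldehyde, the reacting double bond lies between C5 and C6. C5 bears an ethyl group and one hydrogen, C6 bears a formyl group and one hydrogen, and the ethyl and formyl groups stand trans across that double bond. The carbon-oxygen double bond of the formyl group stays as drawn throughout the reaction.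

The whole change is `Cl[C:4]([CH:2]=[CH2:9])=[CH2:1].CC/[CH:5]=[CH:6]/C=O>>CC[C@H:5]1[CH2:9][CH:2]=[C:4](Cl)[CH2:1][C@@H:6]1C=O`. Two bonds form, C9-C5 and C1-C6, and they close a ring. C2-C4 rises to a double bond, while C9-C2, C4-C1 and C5-C6 each drop to a single bond. At the transition state the reacting atoms form a ring of six atoms; the shape is endo, with the diene s-cis.

The product `CC[C@H:5]1[CH2:9][CH:2]=[C:4](Cl)[CH2:1][C@@H:6]1C=O` is a cyclohexene with three substituents. Its ring runs through C5, C9, C2, C4, C1 and C6 and back to C5. The ring's one double bond is C2-C4, and the chlorine remains on C4, at one end of that double bond. C9 and C1 are now ring methylene groups. The ethyl group remains on C5 and the formyl group on C6; these two ring carbons are neighbours, and each is a stereocentre as drawn. C1 stands between C4 and C6, so one ring atom separates the carbon bearing chlorine from the carbon bearing the formyl group.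

49 reactions that we have computed ourselves make up a card of this reaction's class: each, as drawn, a Diels-Alder reaction, each with a path that joins its two ends; all of them are computed here along the path that puts the dienophile's carbonyl, cyano or nitro group endo (under the diene, towards its two inner carbons) and places the carbon that bears it 1,3 to the diene's substituted carbon on the new ring, and pair a 2-substituted open-chain diene with an (E)-1,2-disubstituted alkene. At ωB97M-V/def2-TZVP//B3LYP-D3(BJ)/def2-SVP in the gas phase, all energies are electronic; a barrier counts from the separated molecules. On the card the middle eight tenths of the barriers run from 15.5 kcal/mol to 25.4 kcal/mol, around a median of 19.3 kcal/mol. How far such an estimate carries, the members show: left out in turn and given the median of the others, they are missed by 3.1 kcal/mol on the mean; for 37% of them the estimate lies within two kcal/mol. The card's estimate for this reaction, made without it, comes to 19.3 kcal/mol. The barrier from the calculation itself is 19.6 kcal/mol. Among the card's barriers this one lies inside the span that holds eight of ten. At 0.3 kcal/mol too low, the estimate's miss is smaller than the card's mean error of 3.1 kcal/mol. At the saddle point, C9-C5: between 2.07 Å and 2.22 Å in eight of ten of the card's reactions, 2.15 Å by the card's estimate, 2.08 Å in the calculation; C1-C6: between 2.24 Å and 2.47 Å in eight of ten of the card's reactions, 2.32 Å by the card's estimate, 2.46 Å in the calculation. The saddle point is early, judged by how far the bond changes have come.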